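Take the methyl member as drawn: `C[C:3]#[N+:2][O-:9].C1CC1[C:5]#[CH:6]>>C[c:3]1[n:2][o:9][cH:6][c:5]1C1CC1`. C3 carries the group that varies, here a methyl group, and a triple bond joins it to N2. N2 bears the positive formal charge and is bonded to O9, which bears the negative one. The partner `[CH:6]#[C:5]C1CC1` has a cyclopropyl group on C5 and a hydrogen on C6, with a triple bond between these two carbons, and this partner stays the same in all eight members.

Two bonds form, C3-C5 and O9-C6, and the drawing shows no bond that breaks. The reacting atoms C3, N2, O9, C6 and C5 form a ring of five atoms at the transition state. The same atoms make up the ring of the product `C[c:3]1[n:2][o:9][cH:6][c:5]1C1CC1`, where the cyclopropyl group stands on C5 and C6 keeps its hydrogen.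

What differs from member to member is the group on C3 alone. It is bonded directly to a reacting atom, the carbon that takes up the new bond to C5. In every product it therefore stands on the ring atom next to the one that carries the cyclopropyl group.

The members fall into two groups by the atom attached to C3. In five of them this atom is a saturated carbon: the methyl member, the ethyl member `CC[C:3]#[N+:2][O-:9]`, the isopropyl member `CC(C)[C:3]#[N+:2][O-:9]`, the trifluoromethyl member `[O-:9][N+:2]#[C:3]C(F)(F)F` and the cyclopropyl member `[O-:9][N+:2]#[C:3]C1CC1`. The trifluoromethyl group carries three fluorines on that carbon, where the methyl group has three hydrogens. The cyclopropyl member has a three-membered ring on C3 and another on C5. In the other three, the atom on C3 is an unsaturated carbon: the vinyl member `C=C[C:3]#[N+:2][O-:9]`, the 2-fluorophenyl member `[O-:9][N+:2]#[C:3]c1ccccc1F` and the 4-fluorophenyl member `[O-:9][N+:2]#[C:3]c1ccc(F)cc1`. The two fluorophenyl groups differ in the place of the fluorine. In the first it stands on the ring carbon next to the one bonded to C3, and in the second on the ring carbon opposite that one.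

Three questions are open. How high is the barrier for each group on C3? Which other quantity changes along with it? How far, and how evenly, have C3-C5 and O9-C6 come at the transition state?

What follows is electronic energy at ωB97M-V/def2-TZVP on geometries from B3LYP-D3(BJ)/def2-SVP in the gas phase, with each barrier counted from the separated molecules, wherever nothing else is named. The two plain chains make the opening pair: the barrier in electronic energy above the separated molecules at ωB97M-V/def2-TZVP//B3LYP-D3(BJ)/def2-SVP in the gas phase for the methyl member, 16.8 kcal/mol, and that for the ethyl member, 16.4 kcal/mol, are about the same. The isopropyl group comes next, with a 16.0 kcal/mol barrier in electronic energy above the separated molecules at ωB97M-V/def2-TZVP//B3LYP-D3(BJ)/def2-SVP in the gas phase for the isopropyl member. With three fluorines on the carbon attached to C3, the calculation arrives at this statement: the lowest barrier in electronic energy above the separated molecules at ωB97M-V/def2-TZVP//B3LYP-D3(BJ)/def2-SVP in the gas phase in the series is 13.7 kcal/mol, for the trifluoromethyl member. For the next pair of groups, the barrier in electronic energy above the separated molecules at ωB97M-V/def2-TZVP//B3LYP-D3(BJ)/def2-SVP in the gas phase for the 2-fluorophenyl member, 15.3 kcal/mol, and that for the cyclopropyl member, 15.4 kcal/mol, are about the same. The vinyl group and the 4-fluorophenyl group close the account: the barrier in electronic energy above the separated molecules at ωB97M-V/def2-TZVP//B3LYP-D3(BJ)/def2-SVP in the gas phase for the 4-fluorophenyl member, 15.6 kcal/mol, is lower than that for the vinyl member, 17.2 kcal/mol. The series as a whole spans a range of 3.5 kcal/mol between the lowest and the highest value of the barrier in electronic energy above the separated molecules at ωB97M-V/def2-TZVP//B3LYP-D3(BJ)/def2-SVP in the gas phase in the series. Beside it stands a range of 3.9 kcal/mol between the lowest and the highest value of the barrier in electronic energy above the separated molecules at B3LYP-D3(BJ)/def2-SVP in the gas phase in the series.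

Does the reaction energy change from member to member along with the barrier? In rising order of the reaction energy in electronic energy between the separate, relaxed molecules of the two sides at ωB97M-V/def2-TZVP//B3LYP-D3(BJ)/def2-SVP in the gas phase: the trifluoromethyl member, -89.7 kcal/mol; the 2-fluorophenyl member, -82.9 kcal/mol, and the cyclopropyl member, -82.8 kcal/mol, and the 4-fluorophenyl member, -82.6 kcal/mol, and the vinyl member, -82.5 kcal/mol, and the ethyl member, -82.1 kcal/mol, and the isopropyl member, -82.0 kcal/mol, and the methyl member, -82.0 kcal/mol, about the same.

Now the transition state itself, and how far the bonds have come there. The bond orders are of Wiberg's kind, in the IAO basis, at B3LYP-D3(BJ)/def2-SVP. In the calculation, the transition state is early in all eight members. Taking the methyl member as the reference case, C3-C5 has made 22% of its change in bond order at the transition state of the methyl member, and O9-C6 has made 19% of its change in bond order. For that same member, C3-C5 and O9-C6 are about equally far along at the transition state of the methyl member. Turning to the group with three fluorines, C3-C5 has made 22% of its change in bond order at the transition state of the trifluoromethyl member, and O9-C6 has made 17% of its change in bond order.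

How evenly do the two new bonds change across the groups? Among the saturated carbons on C3, the optimised structures have a synchronicity of 0.92 at the transition state of the methyl member, a synchronicity of 0.92 at the transition state of the ethyl member and a synchronicity of 0.91 at the transition state of the isopropyl member. The same group also holds a synchronicity of 0.89 at the transition state of the trifluoromethyl member and a synchronicity of 0.91 at the transition state of the cyclopropyl member. With an unsaturated carbon on C3, there is a synchronicity of 0.90 at the transition state of the vinyl member, a synchronicity of 0.94 at the transition state of the 2-fluorophenyl member and a synchronicity of 0.94 at the transition state of the 4-fluorophenyl member.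

What remains is the distance across the new bond at C3, in one member with a saturated carbon there and two with an unsaturated one. The optimised saddle points have C3-C5 measuring 2.23 Å at the transition state of the methyl member, C3-C5 measuring 2.22 Å at the transition state of the 2-fluorophenyl member and C3-C5 measuring 2.25 Å at the transition state of the 4-fluorophenyl member.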